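Which bonds have to be made and broken in `C[C:5](=[O:9])[SiH2:2]C1CCC1>>C[C:5][O:9][SiH2:2]C1CCC1`? You make Si2-O9 and you break Si2-C5. The step drawn here, read from left to right, is a 1,2-shift of silicon from carbon to oxygen in an acylsilane.

Start on the left of the arrow. What does C5 carry there? It has three neighbours: a methyl group, which bears no label, then O9, joined to it by a double bond, and Si2, joined to it by a single bond. O9 has C5 as its one neighbour. Now look at silicon. Si2 has four neighbours: C5, two hydrogens and a carbon of the ring.

What kind of ring is it? It is a cyclobutane, with four carbon atoms, three of them methylene groups and one a methine carbon. Every bond of that ring is the same on both sides of the arrow, and so are the two silicon-hydrogen bonds and the bond from the ring to silicon. The methyl group also keeps its place, and you will find it on the same carbon in the product.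

So what is new on the right? Si2-O9 is the new bond, and C5-O9 drops to a single bond. O9 now bridges C5 and Si2. Si2 bears O9, its two hydrogens and the ring carbon, which again makes four neighbours. C5 bears two neighbours, the methyl group and O9, and it carries no hydrogen.

Electronic energies in the gas phase, barriers from the reactant at its lowest located minimum; both levels on geometries from B3LYP-D3(BJ)/def2-SVP. 29.6 kcal/mol at M06-2X/def2-TZVP, 29.3 kcal/mol at ωB97M-V/def2-TZVP: this step's barrier moves by -0.3 kcal/mol between the two. Its class, 81 steps computed alike, has a median of -0.2 kcal/mol for that change, with eight of ten from -0.4 kcal/mol to +0.1 kcal/mol: this step lies inside that span. The class's median move, -0.2 kcal/mol, is small: what counts on a next step of this class computed alike is the allowance: the barrier at M06-2X/def2-TZVP with the median added came within 0.3 kcal/mol of the barrier at ωB97M-V/def2-TZVP in eight of ten or more of these steps. For this step the sum is 29.4 kcal/mol and the barrier at ωB97M-V/def2-TZVP 29.3 kcal/mol: 0.1 kcal/mol apart, within the allowance; with nothing added the two barriers lie 0.3 kcal/mol apart; this step is itself among the 81 steps counted.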